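Look at what sits on the reacting atoms in `[CH2:8]=[O+:5][O-:3].CC[C:6](C=O)=[CH2:1]>>CC[C@:6]1(C=O)[CH2:8][O:5][O:3][CH2:1]1`. The small partner, `[CH2:8]=[O+:5][O-:3]`, is the simplest carbonyl oxide: a methylene carbon, C8, double-bonded to O5, which is bonded in turn to the terminal oxygen O3. As drawn, O5 carries the positive formal charge and O3 the negative one. C8 has two hydrogens and no substituent. The other partner, `[CH2:1]=[C:6](C=O)CC`, is an alkene with two different ends. C1 is a plain methylene end with two hydrogens. C6 has no hydrogen: it bears an ethyl group and a formyl group, and the aldehyde carbon is attached directly to it. So every substituent at the reacting atoms of this pair stands on one carbon, C6.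

Now read the product, `CC[C:6]1(C=O)[CH2:8][O:5][O:3][CH2:1]1`, and trace where each end went. C8 is attached to C6, the carbon with the ethyl and formyl groups. O3 is attached to C1, the methylene end of the alkene. Two bonds form, C8-C6 and O3-C1, in the same step. Walk round the new ring from C6 and you pass C8, O5, O3 and C1, then arrive back at C6. The product therefore holds a five-membered ring with its two oxygens side by side. Those two oxygens stay bonded to each other, and the ethyl and formyl groups come through untouched. The formal charges of the small partner are gone from the drawing, and C6 now has four carbon neighbours: the ethyl carbon, the formyl carbon, C8 and C1. The saddle point of this step is the exo one, with the formyl group s-trans to the reacting C6-C1 double bond.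

How high is this step?

Energies are electronic, at B3LYP-D3(BJ)/def2-SVP; the barrier is counted from the complex of the two partners; each number in a solvent rests on single points at the gas-phase geometries and is set against the gas phase; 0.5 kcal/mol or less counts as about the same. For this step the calculation gives a barrier of 0.5 kcal/mol in the gas phase. For acetonitrile, the conductor-like model raises the barrier by 0.5 kcal/mol; SMD raises it by 0.4 kcal/mol: both count as about the same as in the gas phase. For toluene, the conductor-like model raises the barrier by 0.3 kcal/mol; SMD raises it by 0.1 kcal/mol: both count as about the same as in the gas phase. Between the two solvents in the conductor-like model the barrier differs by 0.2 kcal/mol, which counts as about the same. By charge is meant the IAO charge. The labelled atoms are C8, O5 and O3 of the carbonyl oxide and C6 and C1 of the alkene: C8-C6 and O3-C1 form, C8-O5 drops to a single bond, and C6-C1 drops to a single bond. At the transition state the labelled atoms bear about as much charge, signs aside, as at the reactant end of the path. Take 100 steps computed alike whose labelled atoms bear about as much charge, signs aside, at the transition state: acetonitrile in the conductor-like model lowers the barrier in 51 of them, leaves it about the same in 33 and raises it in 16; this step is among the 33 with about the same barrier; in SMD acetonitrile leaves this step's barrier about the same.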